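The groups at the reacting atoms can be read straight off the drawing: `CC(=O)N[C@:4](C)([CH2:6][CH:1]=[CH2:8])[CH:3]=[CH2:9]>>CC(=O)N/[C:4](C)=[CH:3]\[CH2:9][CH2:8][CH:1]=[CH2:6]`. The carbon to look at is C4, a quaternary carbon and, as drawn, a stereocentre. It bears four different groups: a methyl group, the nitrogen of an acetylamino group, a vinyl group made up of C3 and C9, and an allyl group made up of C6, C1 and C8. The other reacting atoms carry hydrogens and nothing else beyond the chain itself: C3 and C1 have one hydrogen each, while C6, C8 and C9 have two each. The nitrogen next to C4 carries one hydrogen and the acetyl group with its carbonyl. The reactant is an open chain with no formal charge. Walk along it from one end and the atoms run C8, C1, C6, C4, C3, C9, with a carbon-carbon double bond at each end of that run and the methyl and acetylamino groups branching off at its middle.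

As drawn, from left to right, this step is a Cope rearrangement.

Six carbons take part, and the acetylamino and methyl groups stay on C4 from start to finish. C8-C9 forms, joining the two methylene ends of the chain. C6-C4 breaks, cutting the allyl group away from the substituted carbon at its methylene end. The double bonds shift along with this. C8-C1 drops to a single bond, and so does C3-C9. C1-C6 rises to a double bond, and C4-C3 rises to a double bond.

The product is again an open chain with no formal charge. One end is now a vinyl group made up of C1 and C6. Next come the two methylene groups C8 and C9, and the other end is the double bond between C3 and C4. C4 now carries the methyl group and the nitrogen of the acetylamino group, and it has stopped being a stereocentre. As drawn, the nitrogen and C9 stand on the same side of that double bond. At the saddle point the six reacting atoms form a ring, in a chair.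

A bond's progress is the share made of its change in Wiberg bond order from end to end of the path; the energies, electronic, in the gas phase, at B3LYP-D3(BJ)/def2-SVP, count from the minimum at the reactant end of the path. The barrier comes to 28.0 kcal/mol, the reaction energy to -5.9 kcal/mol. The saddle point has C8-C9 at 2.19 Å (bond order 0.40) and C6-C4 at 2.14 Å (bond order 0.42). The 509 steps of its class, computed alike, have a median of 49% for how far the two forming and breaking bonds have come at the saddle point, and eight of ten lie between 47% and 53%; here it is 48% on the mean: this step lies at the lower edge of that span, within a point of its end. Cut in two at their median reaction energy, -2.0 kcal/mol, these steps part so: the half with the lower reaction energies has its saddle points at a median of 48%, the other half at 50%: in this class the bonds have come less far at the saddle points of the steps with the lower reaction energies; this step is of the half with the lower reaction energies. Beside two other classes computed alike, from the most downhill on, each with its median reaction energy and the median of how far the bonds have come at its saddle points: a 1,3-dipolar cycloaddition of a nitrile sulfide to an alkene, 410 steps: -33.6 kcal/mol, 27%; a [2+2] cycloaddition of two ketenes to a cyclobutane-1,3-dione, 68 steps: -27.8 kcal/mol, 39%; this step's class, 509 steps: -2.0 kcal/mol, 49%. In this step's class the bonds have come within 4 points of the class's median in eight of ten or more of the steps: so much to allow for on a next step of the class; less far the lower that next step's reaction energy. This step's barrier is better taken from ωB97M-V/def2-TZVP, which on the same geometries gives 36.0 kcal/mol. At ωB97M-V/def2-TZVP the median reaction energy for the 1,3-dipolar cycloaddition of a nitrile sulfide to an alkene would be about -44 kcal/mol in place of -33.6 kcal/mol.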